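`O=[C:4]=[CH2:9].O=[C:5]=[CH2:3]`

The bonds C9-C5 and C4-C3 have to be made in `O=[C:4]=[CH2:9].O=[C:5]=[CH2:3]>>O=[C:4]1[CH2:9][C:5](=O)[CH2:3]1`, while the double bonds C9-C4 and C3-C5 each drop to a single bond. The step drawn here, read from left to right, is a [2+2] cycloaddition of two ketenes to a cyclobutane-1,3-dione. Both reactants are ketene: in `O=[C:4]=[CH2:9]` C4 is the carbonyl carbon and C9 the methylene carbon, and in `O=[C:5]=[CH2:3]` C5 is the carbonyl carbon and C3 the methylene carbon. C9 and C3 each carry two hydrogens and no other substituent, and C4 and C5 each carry one doubly bonded oxygen. Each new bond joins a methylene carbon to the carbonyl carbon of the other molecule. The product `O=[C:4]1[CH2:9][C:5](=O)[CH2:3]1` has a new four-membered ring of carbon atoms, in which C4 and C5 stand opposite each other with C9 and C3 between them, and each of C4 and C5 now bears two ring carbons and an oxygen. The geometries come from B3LYP-D3(BJ)/def2-SVP; the barriers, electronic energies in the gas phase, count from the separated molecules. The barrier of this step: 18.9 kcal/mol at B3LYP-D3(BJ)/def2-SVP; 20.7 kcal/mol at B3LYP-D3(BJ)/def2-TZVP; the move, +1.8 kcal/mol. The 50 steps of its class computed alike show +3.1 kcal/mol in the median for that change, eight of ten between +1.8 kcal/mol and +4.0 kcal/mol: this step lies at the lower edge of that span. Take the barrier at B3LYP-D3(BJ)/def2-SVP of a next step computed alike and add the median of its class; the barrier at B3LYP-D3(BJ)/def2-TZVP should lie within 1.3 kcal/mol of that: the sum lay that near in eight of ten or more of the steps counted. This step's own barriers, 18.9 kcal/mol at B3LYP-D3(BJ)/def2-SVP and 20.7 kcal/mol at B3LYP-D3(BJ)/def2-TZVP, differ by 1.8 kcal/mol; with the median added the sum reads 22.0 kcal/mol and misses by 1.3 kcal/mol: within the allowance. The 50 steps counted include this step.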